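How high is the barrier of this step, and what should I allow for on the next one of its kind?

Start with the groups on the reacting atoms in the reaction as drawn: `CC[C@:3]1(c2cccc([N+](=O)[O-])c2)[CH2:5][C:7](=O)[O:8]1>>CC[C:3](c1cccc([N+](=O)[O-])c1)=[CH2:5].O=[C:7]=[O:8]`. As drawn, from left to right, this step is a loss of carbon dioxide from a beta-lactone ([2+2] cycloreversion to an alkene).

The reactant, `CC[C@:3]1(c2cccc([N+](=O)[O-])c2)[CH2:5][C:7](=O)[O:8]1`, holds a four-membered ring with one oxygen in it. Going round that ring, C3 is bonded to C5 and O8, and C7 is bonded to C5 and O8. C3 carries no hydrogen: beyond its two ring bonds it bears an ethyl group and a phenyl ring, and it is a stereocentre as drawn. That phenyl ring has a nitro group at a meta position, so one ring carbon lies between the carbon attached to C3 and the carbon bearing the nitro group. The only formal charges drawn are those of the nitro group, on its nitrogen and on one of its oxygens. C5 is a ring methylene, with two hydrogens and no other substituent. C7 is the carbonyl carbon of the ring: it bears a double-bonded oxygen outside the ring, and no bond to that oxygen changes in this step.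

Two bonds of the ring break, C5-C7 and C3-O8. C5-C3 rises to a double bond, and O8-C7 rises to a double bond. In the alkene `[CH2:5]=[C:3](CC)c1cccc([N+](=O)[O-])c1`, C3 now bears the ethyl group and the nitrophenyl ring with no stereocentre left, and C5 is a methylene end. In carbon dioxide, `O=[C:7]=[O:8]`, C7 bears two double-bonded oxygens, O8 among them.

Geometries from B3LYP-D3(BJ)/def2-SVP; on them electronic energies in the gas phase, barriers from the reactant at its lowest located minimum. The barrier of this step: 34.1 kcal/mol at B3LYP-D3(BJ)/def2-SVP; 39.5 kcal/mol at ωB97M-V/def2-TZVP; the move, +5.4 kcal/mol. Of its class 166 steps are computed alike: for them that move has a median of +6.4 kcal/mol, and eight of ten lie between +4.3 kcal/mol and +8.0 kcal/mol: this step lies inside that span. In eight of ten or more of these steps the class's median, added to the barrier at B3LYP-D3(BJ)/def2-SVP, gave the barrier at ωB97M-V/def2-TZVP to within 2.1 kcal/mol: on a next step of the class computed alike allow for that much. Tried on this step: 40.5 kcal/mol expected, 39.5 kcal/mol found at ωB97M-V/def2-TZVP: off by 1.0 kcal/mol, inside the allowance.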